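In `N#CC[CH:8]=[CH2:6].CC(C)[C:3](=[O:2])[O:7][OH:5]>>N#CC[C@@H:8]1[CH2:6][O:5]1.CC(C)[C:3]([OH:2])=[O:7]`, the bonds C6-O5, C8-O5 and H5-O2 form, and O5-H5 and O5-O7 break. The step drawn here, read from left to right, is an epoxidation of an alkene by a peracid (the Prilezhaev reaction). Read atom by atom, O5 leaves the peracid `CC(C)[C:3](=[O:2])[O:7][OH:5]` and ends bonded to both C6 and C8 of the alkene `[CH2:6]=[CH:8]CC#N`, and H5 passes from O5 to O2. C6-C8 drops to a single bond, O7-C3 rises to a double bond and C3-O2 drops to a single bond. The product `N#CC[C@@H]1CO1` carries a three-membered ring, and `CC(C)C(=O)O` is a carboxylic acid. The cyano group of the alkene and the isopropyl group of the peracid are drawn alike on both sides. How high is the saddle point between these two ends? Does that height stay one number when the kind of energy changes, and when the level of theory changes?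

Unless something else is named, barriers are counted from the separated molecules and given in electronic energy, in the gas phase, at ωB97M-V/def2-TZVP//B3LYP-D3(BJ)/def2-SVP. For this step the calculation arrives at a barrier of 27.7 kcal/mol in electronic energy above the separated molecules at ωB97M-V/def2-TZVP//B3LYP-D3(BJ)/def2-SVP in the gas phase. The bare electronic energy is the first rung of a ladder of kinds of energy. Zero-point energy is the energy that the vibrations of a molecule keep in their lowest state. With that term included, the step has a barrier of 27.5 kcal/mol in electronic energy with zero-point energy above the separated molecules at ωB97M-V/def2-TZVP//B3LYP-D3(BJ)/def2-SVP in the gas phase. Enthalpy is the next rung, with a barrier of 27.5 kcal/mol in enthalpy above the separated molecules at ωB97M-V/def2-TZVP//B3LYP-D3(BJ)/def2-SVP in the gas phase. Free energy comes next, with a barrier of 38.8 kcal/mol in free energy (harmonic, 1 atm) above the separated molecules at ωB97M-V/def2-TZVP//B3LYP-D3(BJ)/def2-SVP in the gas phase. Changing the standard state alone leads to a barrier of 36.9 kcal/mol in free energy (harmonic, 1 M) above the separated molecules at ωB97M-V/def2-TZVP//B3LYP-D3(BJ)/def2-SVP in the gas phase. The treatment of the low modes is the next choice, and it brings a barrier of 40.2 kcal/mol in free energy (low modes after Grimme, 1 atm) above the separated molecules at ωB97M-V/def2-TZVP//B3LYP-D3(BJ)/def2-SVP in the gas phase. With that same treatment and the other standard state comes a barrier of 38.3 kcal/mol in free energy (low modes after Grimme, 1 M) above the separated molecules at ωB97M-V/def2-TZVP//B3LYP-D3(BJ)/def2-SVP in the gas phase.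

A second question concerns the level of theory, with every geometry held fixed. On the geometries optimised at B3LYP-D3(BJ)/def2-SVP, the saddle point's and those of the minima on both sides, the barrier in electronic energy above the separated molecules in the gas phase comes to 15.7 kcal/mol at B3LYP-D3(BJ)/def2-SVP, 17.8 kcal/mol at B3LYP/6-31G(d), 29.0 kcal/mol at M06-2X/6-31G(d), 27.3 kcal/mol at ωB97X-D/def2-TZVP and 27.7 kcal/mol at ωB97M-V/def2-TZVP. Each of these levels can also be set against the one that produced the geometries. Going from B3LYP-D3(BJ)/def2-SVP to B3LYP/6-31G(d)//B3LYP-D3(BJ)/def2-SVP, in electronic energy in the gas phase, raises the barrier, counted from the separated molecules, by 2.1 kcal/mol. In the same way, going from B3LYP-D3(BJ)/def2-SVP to M06-2X/6-31G(d)//B3LYP-D3(BJ)/def2-SVP, in electronic energy in the gas phase, raises the barrier, counted from the separated molecules, by 13.3 kcal/mol. In the same comparison, going from B3LYP-D3(BJ)/def2-SVP to ωB97X-D/def2-TZVP//B3LYP-D3(BJ)/def2-SVP, in electronic energy in the gas phase, raises the barrier, counted from the separated molecules, by 11.6 kcal/mol.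

What remains is where the step leads, from the minimum on one side of the saddle point to the minimum on the other. The step has a reaction energy that comes to -52.9 kcal/mol in electronic energy between the minima at the two ends of the path at ωB97M-V/def2-TZVP//B3LYP-D3(BJ)/def2-SVP in the gas phase. The path shows a reaction energy that comes to -53.3 kcal/mol in electronic energy between the minima at the two ends of the path at B3LYP-D3(BJ)/def2-SVP in the gas phase.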